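Groups at the reacting atoms, straight off the drawing of the reactant `C[N+:9](C)([O-:6])[CH2:1][C:8]#[C:7]C1OCCO1`: N9 carries a formal plus charge, two methyl groups, the oxygen O6 with its formal minus charge, and the methylene carbon C1. C1 is joined to C8, C8 is joined to C7 by a triple bond, and C7 carries a five-membered acetal ring with two oxygens, attached through the ring carbon between those oxygens. The product is `C[N:9](C)[O:6][C:7](C1OCCO1)=[C:8]=[CH2:1]`. As drawn, from left to right, this step is a [2,3] shift of propargylamine N-oxides to O-allenyl hydroxylamines. One bond forms and one breaks. C7-O6 forms, joining the oxygen on nitrogen to the alkyne carbon that bears the acetal ring. C1-N9 breaks, and that takes the methylene carbon off the nitrogen. C8-C1 rises to a double bond. C7-C8 is a triple bond in the reactant and a double bond in the product. New in the product is an allene along C7, C8 and C1: its C7 end bears O6 and the acetal ring, its C1 end bears two hydrogens, and O6 links C7 to N9. N9 and O6 carry no formal charge now. The two barriers are taken from the reactant at its lowest located minimum; one level serves throughout, B3LYP-D3(BJ)/def2-SVP, for geometries and harmonic frequencies too; free energies are for an ideal gas at 1 atm, 298.15 K; in this class one molecule passes through the saddle point. A Gibbs free energy of activation adds to the electronic barrier the changes in zero-point energy, thermal enthalpy and, times minus the temperature, entropy. In electronic energy the barrier is 11.4 kcal/mol, in free energy 9.5 kcal/mol: this step's correction comes to -1.9 kcal/mol. A lone molecule gives up neither its translation nor much of its rotation on the way up, so the entropy term stays small: -0.1 kcal/mol. 36 steps of the class are counted: their median correction is -1.8 kcal/mol, and four of five run from -2.1 kcal/mol to -0.8 kcal/mol; this step's correction lies inside that range. An estimate for a further step of the class: its electronic barrier with 1.8 kcal/mol taken off, give or take 1.0 kcal/mol; at least four counted steps in five bear that out. Here: 11.4 kcal/mol less 1.8 kcal/mol leaves 9.6 kcal/mol, against 9.5 kcal/mol computed: 0.1 kcal/mol apart, inside the margin. This step's electronic barrier is better taken from ωB97M-V/def2-TZVP, which on the same geometries gives 20.7 kcal/mol.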